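The structures are `c1cc([N+:3]([CH-:6][CH:1]=[CH2:5])=[CH2:7])co1>>c1cc([N:3]2[CH:6]=[CH:1][CH2:5][CH2:7]2)co1`. In the reactant as drawn, N3 carries a formal positive charge and three carbon substituents: the methylene carbon C7, joined to it by a double bond; C6, which bears one hydrogen and a formal negative charge; and a furan ring, attached through a ring carbon that has no bond to the ring oxygen. C6 stands between N3 and a vinyl group, whose inner carbon C1 bears one hydrogen and whose terminal methylene carbon C5 is joined to C1 by a double bond. The atoms C7, N3, C6, C1 and C5 make up an open chain with a methylene carbon at each end, and the furan ring is the one substituent on this chain other than hydrogen. The two chain ends meet as the C7-C5 bond forms. In the same step, N3-C7 drops to a single bond, C1-C5 drops to a single bond and C6-C1 rises to a double bond. The product is neutral, and what is new in it is a five-membered ring of one nitrogen and four carbons, with one double bond in the ring. We have computed 35 reactions of this reaction's class ourselves and counted them into a card (a summary in numbers, counted over reactions of one class); as drawn, each of them is a 1,5-electrocyclisation of a C-vinyl azomethine ylide; these reactions all start from an azomethine ylide with a CH2 end, a vinyl group as the only group on its other carbon and a carbon group other than methyl on nitrogen. Energies are electronic energies at ωB97M-V/def2-TZVP//B3LYP-D3(BJ)/def2-SVP in the gas phase; a barrier counts from the minimum at the reactant end of the path. The card's median barrier is 8.1 kcal/mol, and eight of ten of its barriers lie between 7.6 kcal/mol and 9.4 kcal/mol. Tried on its own members, each left out in turn, the median of the others misses the calculated barrier by 0.8 kcal/mol on the mean; 89% of these estimates lie within two kcal/mol. Without this reaction in the count the card's median, its estimate, is 8.1 kcal/mol. The calculation on this reaction itself puts the barrier at 7.7 kcal/mol. The range of eight in ten of the card's barriers has this one at its lower edge, within 0.1 kcal/mol of that end. Estimate and calculation lie 0.4 kcal/mol apart, the estimate too high; on the mean the card errs by 0.8 kcal/mol, so this miss is the smaller. At the saddle point, for C7-C5 eight of ten of the card's reactions have 2.46 Å to 2.52 Å, the card estimates 2.49 Å, and the calculation gives 2.49 Å.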